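`C[Si:4](C)(C)[N:2](c1cccc(C#N)c1)[CH:1]=[O:7]`

Si4-O7 has to be made and Si4-N2 has to be broken in the reaction as drawn, `C[Si:4](C)(C)[N:2](c1cccc(C#N)c1)[CH:1]=[O:7]>>C[Si:4](C)(C)[O:7]/[CH:1]=[N:2]/c1cccc(C#N)c1`. As drawn, from left to right, this step is a 1,3-shift of a silyl group from nitrogen to oxygen. On the left stands a formamide, `C[Si:4](C)(C)[N:2]([CH:1]=[O:7])c1cccc(C#N)c1`, and its nitrogen N2 bears no hydrogen: its three neighbours are the formyl carbon C1, the silicon atom Si4 and a carbon of a benzene ring. Si4 carries three methyl groups and, as its fourth neighbour, N2, which makes it the silicon of a trimethylsilyl group. The benzene ring has a cyano group meta to N2. C1 carries one hydrogen and is joined to N2 by a single bond and to O7 by a double bond, and O7 is terminal, bonded to C1 alone. On the right stands `C[Si:4](C)(C)[O:7]/[CH:1]=[N:2]/c1cccc(C#N)c1`, a trimethylsilyl formimidate and an isomer of the formamide. Here O7 has two neighbours, Si4 and C1, and N2 has two as well, C1 and the ring carbon. In this molecule N2-C1 rises to a double bond, and C1-O7 drops to a single bond. C1 is bonded to its hydrogen, to O7 and to N2. The chain N2, C1, O7 has Si4 at one end on the left and at the other end on the right. Neither molecule is drawn with a formal charge. By reaction energy is meant the difference between the reactant and the product, each at its lowest located minimum; all energies are electronic energies in the gas phase; only the level of the energy changes: the geometries are those of B3LYP-D3(BJ)/def2-SVP. At B3LYP-D3(BJ)/def2-SVP this step's reaction energy is 1.5 kcal/mol; at B3LYP-D3(BJ)/def2-TZVP it is -0.1 kcal/mol, a shift of -1.6 kcal/mol; the reaction energy's sign turns between the two levels. Among the 198 steps counted for this class, the shift has a median of -1.7 kcal/mol, eight of ten from -2.3 kcal/mol to -1.5 kcal/mol; this step is among those counted and lies inside that span. As to a further step of the class, take 1.7 kcal/mol off its reaction energy at B3LYP-D3(BJ)/def2-SVP to estimate the one at B3LYP-D3(BJ)/def2-TZVP, give or take 0.6 kcal/mol, that span's farthest reach from its median; that margin is on the change of level alone. Applied to this step, the rule turns 1.5 kcal/mol into -0.2 kcal/mol (less 1.7 kcal/mol), where B3LYP-D3(BJ)/def2-TZVP gives -0.1 kcal/mol, 0.1 kcal/mol away, inside the margin.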